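In `CC[N+:2](=[CH2:5])[O-:3].O=C(C(F)(F)F)[CH:1]=[CH2:8]>>CC[N:2]1[CH2:5][CH2:8][C@H:1](C(=O)C(F)(F)F)[O:3]1` the bonds to make are C5-C8 and O3-C1, and no bond has to be broken outright. The step drawn here, read from left to right, is a 1,3-dipolar cycloaddition of a nitrone to an alkene. The nitrone is `CC[N+:2](=[CH2:5])[O-:3]`. Its reacting chain of three atoms runs from the methylene carbon C5 through N2 to O3. C5 bears two hydrogens and is double-bonded to N2. N2 carries an ethyl group and the formal positive charge, and O3 carries the formal negative charge and no other substituent. The alkene is `O=C(C(F)(F)F)[CH:1]=[CH2:8]`. Its double bond joins C1 to the terminal methylene carbon C8. C1 bears one hydrogen and a ketone carbonyl, and that carbonyl carbon also carries a trifluoromethyl group. C8 bears two hydrogens and nothing else. The two ends of the chain meet the two ends of the alkene: C5 bonds to C8, and O3 bonds to C1, the carbon with the ketone on it. The C5-N2 bond drops to a single bond, and the C8-C1 bond drops to a single bond. The N2-O3 bond is drawn single on both sides of the arrow. The ethyl group, the trifluoromethyl group and the carbonyl keep all their bonds as drawn. At the saddle point the reacting atoms form a ring of five atoms, and the transition state is endo, with the ketone carbonyl s-cis to the reacting C8-C1 double bond. The product, `CC[N:2]1[CH2:5][CH2:8][C@H:1](C(=O)C(F)(F)F)[O:3]1`, holds a new five-membered ring with nitrogen and oxygen side by side; it has no formal charges, and C1 now bears O3, the ketone group and one hydrogen, drawn as a single stereocentre. Geometries from B3LYP-D3(BJ)/def2-SVP; on them electronic energies in the gas phase, barriers from the complex of the two partners. At B3LYP-D3(BJ)/def2-SVP the saddle point lies 4.0 kcal/mol below the separated molecules and above the complex to which they first bind, 13.8 kcal/mol below them: the barriers here count from that complex. The depth of the complex is no sharp number here: in a double-zeta basis close partners borrow each other's basis functions, and that lowers both the complex and the transition state by a few kcal/mol against the separated molecules. From B3LYP-D3(BJ)/def2-SVP to B3LYP-D3(BJ)/def2-TZVP this step's barrier goes from 9.8 kcal/mol to 10.4 kcal/mol: by +0.6 kcal/mol. That move has a median of +2.5 kcal/mol in its class (386 steps computed alike) and runs from +1.7 kcal/mol to +3.1 kcal/mol in eight of ten: this step lies under the lower end of that span. The barrier at B3LYP-D3(BJ)/def2-SVP with the class's median added came within 0.8 kcal/mol of the barrier at B3LYP-D3(BJ)/def2-TZVP in eight of ten or more of these steps: allow for as much on a next step of the class. This step's own sum, 12.3 kcal/mol, misses its barrier at B3LYP-D3(BJ)/def2-TZVP by 1.9 kcal/mol: more than the allowance; without the median added the miss is 0.6 kcal/mol; this step is one of the 386 steps counted.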